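What is the barrier of the step `[H]/[N:7]=[C:8](\N)ON.C[CH2:2][OH:4]>>C[CH:2]=[O:4].NO[CH:8](N)[NH2:7]` at each of two levels of theory, and what is to be allowed for on a next step of its class? On C8 of `[H]/[N:7]=[C:8](\N)ON` sit an amino group and an aminooxy group, the latter bound through its oxygen, and C8 carries a double bond to N7, which bears one hydrogen; in ethanol, `C[CH2:2][OH:4]`, C2 bears a methyl group, two hydrogens, one of them H2, and O4, which bears H4. A carbon-hydrogen bond forms, a hydrogen-nitrogen bond forms, a carbon-hydrogen bond breaks, a hydrogen-oxygen bond breaks, a carbon-oxygen single bond becomes a double bond and a carbon-nitrogen double bond becomes a single bond: this step and the other members of its class, steps that start from two molecules, taken from a public data set and computed anew, share this pattern of bonds. The class takes in which changing bonds share an atom and leaves out all else in a structure; in size the members go up to 8 non-hydrogen atoms. Ethanol gives up two hydrogens from the neighbouring atoms C2 and O4, and they end up on the two atoms of the carbon-nitrogen double bond of its partner. C2-H2 breaks and H2-C8 forms, which hands H2 from carbon to carbon. O4-H4 breaks and H4-N7 forms, which hands H4 from oxygen to nitrogen. C2-O4 rises to a double bond and C8-N7 drops to a single bond. At the saddle point the reacting atoms form a ring of six atoms. The products are acetaldehyde, `C[CH:2]=[O:4]`, whose C2 now bears the methyl group, one hydrogen and the double bond to O4, and `NO[CH:8](N)[NH2:7]`, whose C8 now bears the former H2 and whose N7 carries two hydrogens. Electronic energies in the gas phase, barriers from the separated molecules; both levels on geometries from B3LYP-D3(BJ)/def2-SVP. At B3LYP/def2-SVP this step's barrier is 35.4 kcal/mol, at B3LYP-D3(BJ)/def2-SVP 29.9 kcal/mol: a move by -5.5 kcal/mol. The 31 steps of its class computed alike show -4.7 kcal/mol in the median for that change, eight of ten between -5.7 kcal/mol and -3.8 kcal/mol: this step lies inside that span. The barrier at B3LYP/def2-SVP with the class's median added came within 1.0 kcal/mol of the barrier at B3LYP-D3(BJ)/def2-SVP in eight of ten or more of these steps: allow for as much on a next step of the class. This step's own two misses: 5.5 kcal/mol with nothing added, 0.8 kcal/mol with the median added (30.7 kcal/mol against 29.9 kcal/mol); the second is within the allowance. This step belongs to the 31 steps counted.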